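Let us put the two reactants on the board: `[N:7]#[C:5][O:3][CH2:8]/[CH:4]=[CH:2]\c1ccccc1Cl` and `CC(C)O/[CH:2]=[CH:4]\[CH2:8][O:3][C:5]#[N:7]`. In both we read a cyano group on O3, O3 on the methylene carbon C8, and then C4 and C2 joined by a double bond. On C2 one carries a 2-chlorophenyl group and the other an isopropoxy group; nothing else differs. We draw the 2-chlorophenyl member as a reaction: `Clc1ccccc1/[CH:2]=[CH:4]\[CH2:8][O:3][C:5]#[N:7]>>Clc1ccccc1[C@H:2]([N:7]=[C:5]=[O:3])[CH:4]=[CH2:8]`. The same atoms react in both members: N7-C2 forms and O3-C8 breaks. C8-C4 and O3-C5 rise to double bonds, C4-C2 drops to a single bond, and C5-N7 drops from a triple to a double bond. The reacting atoms form a ring of six atoms at the transition state. The varied group sits directly on C2, an atom that gains a bond to N7.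

What should a group on that atom do? The forecaster pictured a transition state with cationic character on the three carbons and the greatest share of positive charge at C2. It argued that a group donating electrons to C2 would stabilise this transition state more than the reactant. The forecaster judged the isopropoxy oxygen to be a strong lone-pair donor. It expected a weaker benzylic stabilisation from the 2-chlorophenyl group, with the ortho chlorine withdrawing from the ring. The forecaster concluded that the isopropoxy member would have the lower barrier and guessed a figure for the gap.

Energies are given in electronic energy at ωB97M-V/def2-TZVP//B3LYP-D3(BJ)/def2-SVP in the gas phase and a barrier is counted from the reactant at its lowest located minimum, unless something else is named. The blind forecast that the isopropoxy member would have the lower barrier holds: the barrier in electronic energy above the reactant at its lowest located minimum at ωB97M-V/def2-TZVP//B3LYP-D3(BJ)/def2-SVP in the gas phase for the 2-chlorophenyl member, 23.3 kcal/mol, is higher than that for the isopropoxy member, 13.1 kcal/mol. Between the two members, the barrier in electronic energy above the reactant at its lowest located minimum at ωB97M-V/def2-TZVP//B3LYP-D3(BJ)/def2-SVP in the gas phase of the 2-chlorophenyl member lies 10.2 kcal/mol above that of the isopropoxy member. As for the size of that gap, the blind forecast of 3.0 kcal/mol for the gap by which the isopropoxy member would lie below the other, both barriers taken in electronic energy above the reactant at its lowest located minimum at ωB97M-V/def2-TZVP//B3LYP-D3(BJ)/def2-SVP in the gas phase, came out 7.2 kcal/mol too small.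

Now we look at each transition state in turn. By bond order is meant the Wiberg bond order in the IAO basis, by charge the IAO charge, at B3LYP-D3(BJ)/def2-SVP. We take N7-C2 now, the bond that reaches the carbon carrying the varied group. The share of its change in bond order that N7-C2 has made at the transition state of the isopropoxy member, 9%, is smaller than that at the transition state of the 2-chlorophenyl member, 17%. Next comes O3-C8, the bond that breaks. The share of its change in bond order that O3-C8 has made at the transition state of the 2-chlorophenyl member, 67%, is larger than that at the transition state of the isopropoxy member, 59%. Read one member at a time, O3-C8 is further along than N7-C2 at the transition state of the isopropoxy member, and at the transition state of the 2-chlorophenyl member, O3-C8 is further along than N7-C2. For the place of each saddle point on its path, the transition state of the isopropoxy member is early, while the transition state of the 2-chlorophenyl member is central.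

The three-carbon chain has two ends, C2 and C8, and we ask what charge each carries. The charge on C2 at the transition state of the isopropoxy member, 0.19 e, is more positive than that at the transition state of the 2-chlorophenyl member, 0.00 e, and the charge on C8 at the transition state of the isopropoxy member, -0.10 e, and that at the transition state of the 2-chlorophenyl member, -0.11 e, are about the same.

Where does the step end? The reaction energy in electronic energy between the reactant and the product, each at its lowest located minimum at ωB97M-V/def2-TZVP//B3LYP-D3(BJ)/def2-SVP in the gas phase for the 2-chlorophenyl member, -24.5 kcal/mol, is lower than that for the isopropoxy member, -23.0 kcal/mol.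

One pair of barriers remains to be written up: the barrier in electronic energy above the reactant at its lowest located minimum at B3LYP-D3(BJ)/def2-SVP in the gas phase for the isopropoxy member, 9.3 kcal/mol, is lower than that for the 2-chlorophenyl member, 17.8 kcal/mol.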